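`Cl/[CH:3]=[CH:4]/[CH:9]=[CH2:6].CC[C:2](C=O)=[CH2:5]`

The one place that changes in this series is C3, and the groups tried there are chloro, nitro, bromo and fluoro. As a synthetic chemist I start with the four dienes: `[CH2:6]=[CH:9]/[CH:4]=[CH:3]/Cl`, `[CH2:6]=[CH:9]/[CH:4]=[CH:3]/[N+](=O)[O-]`, `[CH2:6]=[CH:9]/[CH:4]=[CH:3]/Br` and `[CH2:6]=[CH:9]/[CH:4]=[CH:3]/F`, in that order. All four share a chain of four carbons, C3, C4, C9 and C6, with the group on the end carbon C3 and a bare methylene at C6. The partner stays the same throughout. It is `[CH2:5]=[C:2](C=O)CC`, a double bond between C5 and C2, where C5 is a bare methylene and C2 carries an ethyl group and a formyl group.

Drawn out for the chloro member, the whole reaction is `Cl/[CH:3]=[CH:4]/[CH:9]=[CH2:6].CC[C:2](C=O)=[CH2:5]>>CC[C@@:2]1(C=O)[C@H:3](Cl)[CH:4]=[CH:9][CH2:6][CH2:5]1`. Every member does this same job, a ring closure between two molecules. Two bonds form, C6-C5 and C3-C2, and the reacting atoms make a ring of six atoms. Nothing leaves, and every atom of both molecules ends up in the product. C9-C4 rises to a double bond, while C6-C9, C4-C3 and C5-C2 each drop to a single bond.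

Where does the varied group sit relative to all this? It is bonded directly to C3, one of the two diene carbons that take a new bond. It stays on that carbon in the product, next door to C2, the ring carbon holding the ethyl and formyl groups. The other new bond, C6-C5, lies at the opposite end of the diene, three bonds along the chain from C3.

As drawn, the four members fall into two groups. In the chloro, bromo and fluoro members, a single halogen atom hangs on C3 and carries nothing else. In the nitro member, the atom on C3 is a nitrogen with a formal plus charge, bonded to two oxygens, one of which has a formal minus charge.

That leaves several open questions. How high is the barrier in each case, and how much does the group on C3 change it? What else changes from member to member? Which of the two new bonds has come further at the transition state?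

Anyone choosing which diene to make wants the height of the barrier first. For the energies, what follows is electronic energy at ωB97M-V/def2-TZVP on geometries from B3LYP-D3(BJ)/def2-SVP in the gas phase, with each barrier counted from the separated molecules, wherever nothing else is named. Taking the members in pairs, the barrier in electronic energy above the separated molecules at ωB97M-V/def2-TZVP//B3LYP-D3(BJ)/def2-SVP in the gas phase for the chloro member, 18.1 kcal/mol, and that for the nitro member, 17.2 kcal/mol, are about the same. In the second pair, the barrier in electronic energy above the separated molecules at ωB97M-V/def2-TZVP//B3LYP-D3(BJ)/def2-SVP in the gas phase for the bromo member, 18.0 kcal/mol, and that for the fluoro member, 18.5 kcal/mol, are about the same. Across all four members there is a range of 1.3 kcal/mol between the lowest and the highest value of the barrier in electronic energy above the separated molecules at ωB97M-V/def2-TZVP//B3LYP-D3(BJ)/def2-SVP in the gas phase in the series. Beside it stands a range of 2.2 kcal/mol between the lowest and the highest value of the barrier in electronic energy above the separated molecules at B3LYP-D3(BJ)/def2-SVP in the gas phase in the series.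

Does the reaction energy go along with the barrier? In rising order of the reaction energy in electronic energy between the separate, relaxed molecules of the two sides at ωB97M-V/def2-TZVP//B3LYP-D3(BJ)/def2-SVP in the gas phase: the bromo member, -44.4 kcal/mol, and the fluoro member, -43.6 kcal/mol, about the same; the nitro member, -42.4 kcal/mol, and the chloro member, -42.3 kcal/mol, about the same.

Now to the bonds themselves. The bond orders are of Wiberg's kind, in the IAO basis and the charges are IAO charges, at B3LYP-D3(BJ)/def2-SVP. Where along the way from the two molecules to the ring does the transition state stand? The transition state is early in all four members. Which of the two new bonds has come further at that point? C6-C5 is further along than C3-C2 at the transition state of the chloro member. In numbers, C6-C5 has made 47% of its change in bond order at the transition state of the chloro member, and C3-C2 has made 17% of its change in bond order. Turning to the nitro member, C6-C5 has made 47% of its change in bond order at the transition state of the nitro member, and C3-C2 has made 16% of its change in bond order. For the bromo member, C6-C5 has made 48% of its change in bond order at the transition state of the bromo member, and C3-C2 has made 17% of its change in bond order. In the fluoro member, C6-C5 has made 46% of its change in bond order at the transition state of the fluoro member, and C3-C2 has made 18% of its change in bond order.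

How long is the new bond at the methylene end of the diene? The optimised structures have C6-C5 measuring 2.03 Å at the transition state of the chloro member and C6-C5 measuring 2.03 Å at the transition state of the nitro member. Beside these stand C6-C5 measuring 2.02 Å at the transition state of the bromo member and C6-C5 measuring 2.06 Å at the transition state of the fluoro member.

Now the charge on the carbon that bears the group, the one atom of the ring touched directly by the change. In rising order of the charge on C3 at the transition state: the bromo member, -0.20 e; the chloro member, -0.15 e; the nitro member, -0.11 e; the fluoro member, 0.17 e. Across the new bond from it, on the other molecule, sits the carbon with the ethyl and formyl groups. In rising order of the charge on C2 at the transition state: the fluoro member, -0.06 e, and the bromo member, -0.04 e, and the chloro member, -0.04 e, about the same; the nitro member, -0.01 e.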